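The question: which bonds change in `[CH:3]#[N+:2][CH2-:5].CCO[CH:6]=[C:1](C)C>>CCO[C@@H:6]1[CH2:5][N:2]=[CH:3][C:1]1(C)C`, where on the path does the transition state lie, and how high is the barrier?

Two bonds have to be made and none has to break: C3-C1 forms, C5-C6 forms, and C1-C6 drops to a single bond. On the left, C3 is the ylide carbon that carries one hydrogen and is triply bonded to the nitrogen N2. N2 carries the positive formal charge. C5 is the methylene end on the other side of N2 and carries the negative formal charge. In the alkene, C1 bears the two methyl groups, and C6 bears the ethoxy group and one hydrogen. So C3 bonds to the carbon with the two methyl groups, and C5 bonds to the carbon with the ethoxy group. The molecule on the right has a ring of five atoms, four carbons and one nitrogen. Its formal charges are gone, and the carbon-nitrogen triple bond of the left side appears there as a carbon-nitrogen double bond. In that ring C1 has four carbon neighbours, and C6 has the oxygen of the ethoxy group, C1, C5 and one hydrogen.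

As drawn, from left to right, this step is a 1,3-dipolar cycloaddition of a nitrile ylide to an alkene.

What the structures leave open is the height of the barrier and the place of the transition state on the path. Unless the sentence names something else, read every energy as electronic energy at B3LYP-D3(BJ)/def2-SVP in the gas phase and every barrier as measured from the complex of the two partners. Bond orders are Wiberg bond orders in the IAO basis.

The pairs of atoms to watch along the way are C3 with C1 and C5 with C6. 26% of the way along the stretch of the path in which the bonds change, the electronic energy at B3LYP-D3(BJ)/def2-SVP in the gas phase lies 16.4 kcal/mol above the complex of the two partners; C3-C1 measures 2.37 Å (bond order 0.21), C5-C6 measures 2.54 Å (0.20).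

Where does the transition state lie? The transition state is reached at 30% of the stretch of the path in which the bonds change.

How high is the barrier there? The calculation gives a barrier that comes to 16.7 kcal/mol above the complex of the two partners, in electronic energy at B3LYP-D3(BJ)/def2-SVP in the gas phase. Beside it stands a barrier that comes to 17.8 kcal/mol above the complex of the two partners, in electronic energy at ωB97M-V/def2-TZVP//B3LYP-D3(BJ)/def2-SVP in the gas phase.

How far have the bond changes come at the transition state? Judged by how far the bond changes have come at the transition state, 26% on average (under 40% early, over 60% late), the transition state is early; the per cent of the stretch says where it lies on the way, which is another measure. The path runs in one stage.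

The next atoms to look at are again C3, C1, C5 and C6. 73% of the way along the stretch of the path in which the bonds change, the electronic energy at B3LYP-D3(BJ)/def2-SVP in the gas phase lies 14.5 kcal/mol below the complex of the two partners; C3-C1 measures 1.86 Å (bond order 0.79), C5-C6 measures 2.07 Å (0.76). The point at 73% of that stretch is not the path's end: its energy stands 43.9 kcal/mol above the minimum at the product end of the path. The step as a whole comes out with a -58.4 kcal/mol reaction energy between the minima at the two ends of the path, in electronic energy at B3LYP-D3(BJ)/def2-SVP in the gas phase. B3LYP-D3(BJ)/def2-SVP puts this step's reaction energy too high: on the same geometries ωB97M-V/def2-TZVP gives -67.8 kcal/mol.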